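`CC(C)/[CH:7]=[S+:5]/[O-:9].c1cncc([C:2]#[CH:1])c1`

The question is how the bonds change, where the transition state lies and how high it stands when the two molecules below combine into a single ring.

In the first molecule an isopropyl group is attached to C7, which also carries one hydrogen and is joined by a double bond to S5. S5 bears a formal positive charge and is joined to O9, which bears a formal negative charge. In the second molecule a pyridine ring is attached to C2, and C2 is joined by a triple bond to C1, which carries one hydrogen. The reaction as drawn is `CC(C)/[CH:7]=[S+:5]/[O-:9].c1cncc([C:2]#[CH:1])c1>>CC(C)[C@H:7]1[S:5][O:9][CH:1]=[C:2]1c1cccnc1`.

As drawn, from left to right, this step is a 1,3-dipolar cycloaddition of a sulfine (a thiocarbonyl oxide) to an alkyne.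

The right-hand side of the drawing holds a ring of five atoms: C7, S5, O9, C1 and C2, in that order around the ring. Each molecule lends two atoms to the new bonds: C7 and O9 from the first, C2 and C1 from the second. S5 lies between C7 and O9 and gains no new neighbour. Two new bonds close the ring, C7-C2 and O9-C1. C7-S5 drops to a single bond. C2-C1, a triple bond on the left, stands as a double bond on the right. The formal charges on S5 and O9 are gone from the drawn ring. The isopropyl group stays on C7, a stereocentre as drawn, and the pyridine ring stays on C2. No hydrogen moves in the drawing: C7 and C1 each carry one on both sides. The isopropyl group and the pyridine ring change no bond of their own.

Four things are left open by the drawing. How many stages has the path? Where on it does the transition state lie? How high is the barrier? Do the two new bonds change together or one after the other?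

By bond order is meant the Wiberg bond order in the IAO basis. For the energies, barriers are counted from the complex of the two partners; unless something else is named they are given in electronic energy, in the gas phase, at B3LYP-D3(BJ)/def2-SVP.

The path is followed from the reactant end. The atoms to watch are the pairs C7 with C2 and O9 with C1, between which the new bonds are to stand. In the calculation, at 26% of the stretch of the path in which the bonds change the electronic energy at B3LYP-D3(BJ)/def2-SVP in the gas phase is 16.0 kcal/mol above the complex of the two partners, with C7-C2 at 2.49 Å (bond order 0.16), O9-C1 at 2.09 Å (0.25).

The saddle point is the next place to look at. Here the transition state comes at 37% of the stretch of the path in which the bonds change. Judged by how far the bond changes have come, the transition state is early. The path has a single stage. The climb to the saddle point comes out as a barrier of 17.7 kcal/mol in electronic energy above the complex of the two partners at B3LYP-D3(BJ)/def2-SVP in the gas phase. Beside it stands a barrier of 26.5 kcal/mol in electronic energy above the complex of the two partners at ωB97M-V/def2-TZVP//B3LYP-D3(BJ)/def2-SVP in the gas phase.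

The two new bonds come next, each with the place on the path that marks its own progress. C7-C2 is half changed at 53% of the stretch of the path in which the bonds change, and O9-C1 is half changed at 46% of that stretch.

The remaining place to look at is where the stretch of bond change closes, with the same two pairs of atoms in view. On this path, at 100% of the stretch of the path in which the bonds change the electronic energy at B3LYP-D3(BJ)/def2-SVP in the gas phase is 38.1 kcal/mol below the complex of the two partners, with C7-C2 at 1.61 Å (bond order 0.94), O9-C1 at 1.38 Å (1.06). At 100% of that stretch the path is not yet at its end: the energy there lies 20.0 kcal/mol above the minimum at the product end of the path. The step as a whole has a -58.1 kcal/mol reaction energy in electronic energy between the minima at the two ends of the path at B3LYP-D3(BJ)/def2-SVP in the gas phase. The def2-SVP basis is too small for the bonds of oxidised sulfur. B3LYP-D3(BJ)/def2-SVP puts this step's reaction energy too low: on the same geometries ωB97M-V/def2-TZVP gives -47.3 kcal/mol.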